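Student: How high is the barrier for `C=CC=C` adding to `N#C/C=C/C#N`, and how far does the number depend on the level named beside it?

Tutor: Begin with the bonds. In `[CH2:1]=[CH:7][CH:2]=[CH2:4].N#C/[CH:5]=[CH:6]/C#N>>N#C[C@@H:5]1[CH2:1][CH:7]=[CH:2][CH2:4][C@H:6]1C#N` two bonds form: C1-C5 forms, and C4-C6 forms. The ends of the four-carbon chain, C1 and C4, each bond to one carbon of the alkene that carries the two cyano groups. Inside the chain, C1-C7 drops to a single bond and C2-C4 drops to a single bond, while C7-C2 rises to a double bond. In the other molecule C5-C6 drops to a single bond. The product `N#C[C@@H]1CC=CC[C@H]1C#N` is a six-membered carbocycle with one double bond and a cyano group on each of two neighbouring ring carbons. At the saddle point the reacting atoms form a ring of six atoms.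

The saddle point and the minima on both sides were optimised at B3LYP-D3(BJ)/def2-SVP in the gas phase, and every other level named below is a single point on those geometries. Before any energy, the convention: unless something else is named, an energy here is an electronic energy at B3LYP-D3(BJ)/def2-SVP in the gas phase, and a barrier is counted from the separated molecules.

Now the questions. How high is the barrier at the geometry's own level? What does each of the other levels give for it? What does the dispersion term do to it?

For the climb to the saddle point, the geometry's own level yields a barrier in electronic energy above the separated molecules at B3LYP-D3(BJ)/def2-SVP in the gas phase that comes to 10.7 kcal/mol. The dispersion term can be left out while the rest is kept, and the result is a barrier in electronic energy above the separated molecules at B3LYP/def2-SVP//B3LYP-D3(BJ)/def2-SVP in the gas phase that comes to 20.3 kcal/mol. With the dispersion term kept and the other basis set, the single points give a barrier in electronic energy above the separated molecules at B3LYP-D3(BJ)/6-31G(d)//B3LYP-D3(BJ)/def2-SVP in the gas phase that comes to 9.8 kcal/mol. Next in the series stands a barrier in electronic energy above the separated molecules at M06-2X/def2-TZVP//B3LYP-D3(BJ)/def2-SVP in the gas phase that comes to 14.8 kcal/mol. The remaining entry is a barrier in electronic energy above the separated molecules at ωB97X-D/6-311+G(d,p)//B3LYP-D3(BJ)/def2-SVP in the gas phase that comes to 15.5 kcal/mol.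

The reaction energies come in the same order of levels. At the geometry's own level the ring closure has a reaction energy in electronic energy between the separate, relaxed molecules of the two sides at B3LYP-D3(BJ)/def2-SVP in the gas phase that comes to -45.7 kcal/mol. Leaving the dispersion term out, one finds a reaction energy in electronic energy between the separate, relaxed molecules of the two sides at B3LYP/def2-SVP//B3LYP-D3(BJ)/def2-SVP in the gas phase that comes to -36.8 kcal/mol. Then comes a reaction energy in electronic energy between the separate, relaxed molecules of the two sides at B3LYP-D3(BJ)/6-31G(d)//B3LYP-D3(BJ)/def2-SVP in the gas phase that comes to -45.7 kcal/mol. Then comes a reaction energy in electronic energy between the separate, relaxed molecules of the two sides at M06-2X/def2-TZVP//B3LYP-D3(BJ)/def2-SVP in the gas phase that comes to -47.6 kcal/mol. The series closes with a reaction energy in electronic energy between the separate, relaxed molecules of the two sides at ωB97X-D/6-311+G(d,p)//B3LYP-D3(BJ)/def2-SVP in the gas phase that comes to -49.9 kcal/mol.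

Only now the shifts of the barrier against the geometry's own level. As for the dispersion term, at B3LYP-D3(BJ)/def2-SVP, in electronic energy, the D3(BJ) dispersion term lowers the barrier, counted from the separated molecules, by 9.6 kcal/mol. Going from B3LYP-D3(BJ)/def2-SVP to B3LYP-D3(BJ)/6-31G(d)//B3LYP-D3(BJ)/def2-SVP, in electronic energy in the gas phase, moves the barrier, counted from the separated molecules, by 0.9 kcal/mol, which counts as about the same. Going from B3LYP-D3(BJ)/def2-SVP to M06-2X/def2-TZVP//B3LYP-D3(BJ)/def2-SVP, in electronic energy in the gas phase, raises the barrier, counted from the separated molecules, by 4.1 kcal/mol. Going from B3LYP-D3(BJ)/def2-SVP to ωB97X-D/6-311+G(d,p)//B3LYP-D3(BJ)/def2-SVP, in electronic energy in the gas phase, raises the barrier, counted from the separated molecules, by 4.8 kcal/mol.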